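Before any number is trusted, what do the drawn structures alone say? The first molecule, `CC(=O)[N-:3][N+:7](C)=[CH2:2]`, carries three reacting atoms in a row: the methylene carbon C2, the positively charged nitrogen N7 with its methyl group, and the negatively charged nitrogen N3, which bears an acetyl group. The second molecule, `CC(=O)O[CH:4]=[CH2:8]`, is an alkene. Its carbon C4 carries an acetoxy group through oxygen, and its other end, C8, is a plain methylene.

What has to happen to reach `CC(=O)O[C@@H:4]1[N:3](C(C)=O)[N:7](C)[CH2:2][CH2:8]1`? C2-C8 forms and N3-C4 forms, so a ring of five atoms closes, made of C4, N3, N7, C2 and C8. In the drawing, C2-N7 drops to a single bond. The alkene bond C8-C4 drops to a single bond too. Both formal charges are gone in the product. The acetoxy-bearing carbon ends up next to the acylated nitrogen, and the two methylene carbons end up next to each other.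

The saddle point located for this step has the endo shape, and it was optimised at B3LYP-D3(BJ)/def2-SVP in the gas phase, as were the minima on both sides. Every other level enters as a single point on those geometries.

How high is the barrier, and how does the number depend on the level named beside it? A convention is needed before any energy can be read: what follows is electronic energy at B3LYP-D3(BJ)/def2-SVP in the gas phase wherever nothing else is named, with each barrier counted from the separated molecules. For the geometry's own level, the calculation finds a barrier in electronic energy above the separated molecules at B3LYP-D3(BJ)/def2-SVP in the gas phase that comes to 6.0 kcal/mol. On the product side stands a reaction energy in electronic energy between the separate, relaxed molecules of the two sides at B3LYP-D3(BJ)/def2-SVP in the gas phase that comes to -50.4 kcal/mol.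

What does a different basis set of like size give? The single points yield a barrier in electronic energy above the separated molecules at B3LYP-D3(BJ)/6-31G(d)//B3LYP-D3(BJ)/def2-SVP in the gas phase that comes to 6.5 kcal/mol, beside a reaction energy in electronic energy between the separate, relaxed molecules of the two sides at B3LYP-D3(BJ)/6-31G(d)//B3LYP-D3(BJ)/def2-SVP in the gas phase that comes to -50.4 kcal/mol. As for the shift, going from B3LYP-D3(BJ)/def2-SVP to B3LYP-D3(BJ)/6-31G(d)//B3LYP-D3(BJ)/def2-SVP, in electronic energy in the gas phase, moves the barrier, counted from the separated molecules, by 0.5 kcal/mol, which counts as about the same.

And the triple-zeta basis set? Here the computed values are a barrier in electronic energy above the separated molecules at B3LYP-D3(BJ)/def2-TZVP//B3LYP-D3(BJ)/def2-SVP in the gas phase that comes to 12.2 kcal/mol and a reaction energy in electronic energy between the separate, relaxed molecules of the two sides at B3LYP-D3(BJ)/def2-TZVP//B3LYP-D3(BJ)/def2-SVP in the gas phase that comes to -42.4 kcal/mol. Set against the starting value, going from B3LYP-D3(BJ)/def2-SVP to B3LYP-D3(BJ)/def2-TZVP//B3LYP-D3(BJ)/def2-SVP, in electronic energy in the gas phase, raises the barrier, counted from the separated molecules, by 6.1 kcal/mol.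

What remains to ask is what happens when the basis set of the geometry is kept and the functional is exchanged. That level comes with a barrier in electronic energy above the separated molecules at PBE0-D3(BJ)/def2-SVP//B3LYP-D3(BJ)/def2-SVP in the gas phase that comes to 5.5 kcal/mol, and with a reaction energy in electronic energy between the separate, relaxed molecules of the two sides at PBE0-D3(BJ)/def2-SVP//B3LYP-D3(BJ)/def2-SVP in the gas phase that comes to -59.3 kcal/mol. For the barrier, going from B3LYP-D3(BJ)/def2-SVP to PBE0-D3(BJ)/def2-SVP//B3LYP-D3(BJ)/def2-SVP, in electronic energy in the gas phase, moves the barrier, counted from the separated molecules, by 0.6 kcal/mol, which counts as about the same.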